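Which bonds are made and broken in the step `CO[C:7]1=[C:4](OC)[C@H:6](COC(C)=O)[C:1]1=O>>CO[C:7](/[C:4](OC)=[CH:6]/COC(C)=O)=[C:1]=O`, and what stands at the carbons that carry them?

The step drawn here, read from left to right, is an electrocyclic ring opening of a cyclobutenone to a vinylketene.

The one bond to break is C1-C6, and no bond forms between atoms that are unbonded in the reactant. C1-C7 rises to a double bond. C4-C6 rises to a double bond. C7-C4 drops to a single bond.

The reactant is a four-membered carbon ring that holds one ketone and one double bond. The product has no ring: it is an open chain with a ketene at one end and an alkene next to it. C1 is the ketone carbon of the ring on the left side, and on the right side it is the central carbon of the ketene. C7 is an alkene carbon of the ring on the left side and the outer carbon of the ketene on the right side, and it carries a methoxy group. C4 carries the second methoxy group, and in the product it is the alkene carbon joined to C7. C6 carries one hydrogen and an acetoxymethyl group. It is a stereocentre in the reactant, and in the product it is the other alkene carbon. As drawn, C7 and the acetoxymethyl group stand trans across C4-C6.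

For both reaction energies the reactant side's energy is taken off the product side's: a difference between the reactant and the product, each at its lowest located minimum; the geometries, the harmonic frequencies and the energies all come from one level, B3LYP-D3(BJ)/def2-SVP in the gas phase; the class is one in which one molecule becomes another; free energies are for ideal gases at 298.15 K, each species at 1 atm. In electronic energy the reaction energy is 16.1 kcal/mol, in free energy 13.4 kcal/mol: this step's correction comes to -2.7 kcal/mol. By itself the entropy term is -1.9 kcal/mol: no molecule is gained or lost, so little free motion is traded for vibration or back; the rest of the correction, -0.8 kcal/mol, is zero-point energy and thermal enthalpy. Over 14,077 computed steps of every class in which one molecule becomes another (up to 26 non-hydrogen atoms), 0.0 kcal/mol is the median correction, and from -1.7 kcal/mol to +2.8 kcal/mol lie four in five; without a class to go by, the estimate is the electronic reaction energy itself, give or take 2.8 kcal/mol. The 919 steps counted for this class have their median correction at -1.8 kcal/mol, and four in five of the corrections lie between -2.7 kcal/mol and -0.9 kcal/mol; the step told here stands at the lower end of that range. For a further step of the class: take 1.8 kcal/mol off its electronic reaction energy to obtain the one in free energy; margin 0.9 kcal/mol, as far as that range reaches from the median; the two margins come from how far the corrections scatter; the error of the level itself is in neither. This step by the coarser rule: 16.1 kcal/mol unchanged, against 13.4 kcal/mol from the calculation, a gap of 2.7 kcal/mol, inside that rule's margin of 2.8 kcal/mol. The class's rule yields 16.1 kcal/mol less 1.8 kcal/mol, that is 14.3 kcal/mol, and leaves 0.9 kcal/mol to the computed 13.4 kcal/mol: inside the class's margin of 0.9 kcal/mol; here the class's rule comes nearer.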